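A: Here is the drawing. `Clc1ccc(-c2c[c:5]([C:1](=[O:2])[NH:4][c:7]3occ[n:6]3)ccn2)cc1Cl`

B: I start at the far end, on a dichlorophenyl ring with its chlorines on adjacent carbons. That ring hangs on a pyridine, at the carbon beside the ring nitrogen.

A: Walk on across the pyridine. C5 sits opposite the ring nitrogen and carries the carbonyl carbon C1, with O2 on it.

B: C1 is bonded to N4, and N4 holds H4 and C7. C7 belongs to an oxazole and lies between the ring oxygen and N6.

A: The moving part is C1-N4. No bond forms or breaks: this is a rotation around the carbon-nitrogen bond of an N-aryl amide.

B: Where do the figures come from?

A: Energies and coordinates were obtained with a neural network potential named OrbMol v2.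

B: The drawing leaves several things open. Which group stands on the side of O2 at each end? Does C1-N4 stretch on the way up? Does N4 stay level or fold into a pyramid? Do the neighbouring bonds join in? How tall is the barrier, and where does the end lie?

A: Begin at the carbonyl. The side of O2 is held by C7 in the starting form and by H4 in the final form. At the top of the barrier the torsion angle O2-C1-N4-H4 comes to 66°; it is about 165° in the starting form and about 10° in the final form. The torsion angle O2-C1-N4-C7 reads -61° at the top of the barrier, against about 0° in the starting form and about -165° in the final form. At the top of the barrier both groups on N4 lean toward O2, one on each face of the carbonyl plane.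

B: And the bonds around C1?

A: C1-N4 reads 1.45 Å at the top of the barrier, against 1.38 Å in the starting form and 1.38 Å in the final form. C1-O2 runs from 1.21 Å through 1.20 Å at the top of the barrier to 1.21 Å. In the starting form C1-C5 is 1.50 Å, at the top of the barrier 1.49 Å, in the final form 1.50 Å.

B: Now N4.

A: At the top of the barrier the angle sum at N4 comes to about 340°; it is 359° in the starting form and 360° in the final form.

B: And the rings on either side?

A: N4-C7 turns as well on the way. The departure from flat about N4-C7 goes from about 20° in the starting form to about 35° at the top of the barrier and to about 40° in the final form. C1-C5 turns as well on the way.

B: What stands behind the figures?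

A: OrbMol v2 approximates ωB97M-V/def2-TZVPD.

B: Then give me the energies.

A: Gas-phase electronic energy is meant, counted from the starting minimum. The path crosses a barrier of 10.9 kcal/mol. The path was traced from a single initial conformer.

B: And the far end of the path?

A: The end lies at 0.6 kcal/mol against the start, which counts as level.

B: Was any other route looked for?

A: Just one of the two ways over the top was computed.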